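`CCC[C:1](=[O:3])[N-:8][N+:9]#[C:7]c1ccccc1`

Reading the drawing first: C7 bears a phenyl ring, and C1, the carbonyl carbon, bears a propyl chain and a double bond to O3.

The change as drawn: `CCC[C:1](=[O:3])[N-:8][N+:9]#[C:7]c1ccccc1>>CCC[c:1]1[o:3][c:7](-c2ccccc2)[n:9][n:8]1`.

The reactant is a single open-chain molecule, neutral overall, and its only ring is the phenyl ring. Its backbone runs from O3 through C1, N8 and N9 to C7. N8 sits directly on the carbonyl carbon and carries the formal negative charge. N9 carries the formal positive charge and is triple-bonded to C7. O3 and C7 are the two ends of this backbone, and they meet: the C7-O3 bond forms, and it is the one new bond of the step. Written with localised bonds, the product has C1-O3 dropping to a single bond, N8-C1 rising to a double bond and C7-N9 dropping from a triple to a double bond. C7 now bears O3 beside N9, and both formal charges are gone. The product is a neutral molecule with a new five-membered ring, made up of two carbons, two neighbouring nitrogens and one oxygen.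

Of this reaction's class 30 reactions are computed by us and summarised on a card (the numbers of one class's reactions, counted together); each is, as drawn, a ring closure of an N-acyl nitrile imine to a 1,3,4-oxadiazole; they all start from a nitrile imine whose nitrile carbon bears a carbon group and whose end nitrogen bears an acyl group, an alkoxycarbonyl group or a carbonyl group with a group bound through sulfur. Electronic energies throughout, at ωB97M-V/def2-TZVP//B3LYP-D3(BJ)/def2-SVP in the gas phase; barriers are measured from the minimum at the reactant end of the path. Half of the card's barriers lie under 4.9 kcal/mol, half over it; the middle eight tenths reach from 4.3 kcal/mol to 5.7 kcal/mol. As an estimate for a member left out, the median of the others has a mean absolute error of 0.6 kcal/mol; for 93% of the members it lies within two kcal/mol. For this reaction, left out of the count, the card says 4.9 kcal/mol. The calculation on this reaction itself puts the barrier at 4.9 kcal/mol. That lies inside the span of the card's middle eight tenths. Estimate and calculation agree to the tenth, where the card's mean error is 0.6 kcal/mol. At the saddle point, eight of ten of the card's reactions show C7-O3 at 2.26 Å to 2.33 Å; estimate 2.32 Å, calculation 2.33 Å.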